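Student: Given only this drawing, what can I read off the step, and how far apart do its two reaction energies lie?

Tutor: Begin with the groups at the reacting atoms, as drawn: `C/[N:4]=[N+:2](\C)[N-:1]C(=O)C(F)(F)F.C[C:3]([N+](=O)[O-])=[CH2:5]>>C[N:4]1[N:2](C)[N:1](C(=O)C(F)(F)F)[CH2:5][C@@:3]1(C)[N+](=O)[O-]`. As drawn, from left to right, this step is a 1,3-dipolar cycloaddition of an azimine to an alkene.

On the left stands the azimine `C/[N:4]=[N+:2](\C)[N-:1]C(=O)C(F)(F)F`, an open chain of three nitrogens. At one end of the chain, N4 carries a methyl group and is doubly bonded to N2, which bears the formal plus charge. At the other end, N1 bears the formal minus charge and a trifluoroacetyl group.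

Beside it stands the alkene `[CH2:5]=[C:3](C)[N+](=O)[O-]`. Its double bond joins C3 to C5. C3 carries a nitro group and a methyl group, while C5 is a bare methylene end.

On the right stands one molecule, `CN1N(C(=O)C(F)(F)F)C[C@@](C)([N+](=O)[O-])N1C`, built on a saturated ring of five atoms: three nitrogens and two carbons.

Two bonds form. In N4-C3, the methyl-bearing nitrogen joins the carbon that carries the nitro group. In N1-C5, the acylated nitrogen joins the methylene carbon.

N4-N2 drops to a single bond, and C3-C5 drops to a single bond. The formal plus charge on N2 and the formal minus charge on N1 are both gone from the product. C3 is now a stereocentre, and the product is drawn with one definite configuration there.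

Both reaction energies are differences between the separate, relaxed molecules of the two sides, product side less reactant side; the geometries, the harmonic frequencies and the energies all come from one level, B3LYP-D3(BJ)/def2-SVP in the gas phase; throughout this class two molecules become one; free energies are for ideal gases at 298.15 K, each species at 1 atm. A correction of +18.6 kcal/mol leads from this step's reaction energy of -43.0 kcal/mol in electronic energy to -24.4 kcal/mol in free energy. By itself the entropy term is +15.4 kcal/mol: of two molecules' translation and rotation only one molecule's is left in the product; beside the entropy term stands +3.2 kcal/mol of zero-point energy and thermal enthalpy. Whatever the class, over 22,021 computed steps in which two molecules become one, the largest with 28 non-hydrogen atoms, the correction has a median of +18.1 kcal/mol, and four in five lie between +16.1 kcal/mol and +19.7 kcal/mol; a step of an unknown class can go by this: add 18.1 kcal/mol to its electronic reaction energy, give or take 2.0 kcal/mol. That count is mostly of cycloadditions, though, and a whole class of any kind can lie outside its margin, often at about 15 kcal/mol. Set apart as this class, 232 counted steps show a median correction of +19.0 kcal/mol, with +17.4 kcal/mol to +19.8 kcal/mol for four in five; the step told here stands inside that range. For a further step of the class: add 19.0 kcal/mol to its electronic reaction energy to obtain the one in free energy; margin 1.6 kcal/mol, that range's farthest reach from its median; the two margins come from how far the corrections scatter; the error of the level itself is in neither. Worked on this step, the rule by the count of molecules gives -24.9 kcal/mol; computed: -24.4 kcal/mol; 0.5 kcal/mol apart, inside the count's margin of 2.0 kcal/mol. By the class's median, -43.0 kcal/mol plus 19.0 kcal/mol, the estimate for this step is -24.0 kcal/mol: a gap of 0.4 kcal/mol to the computed -24.4 kcal/mol, inside the class's margin of 1.6 kcal/mol; here the class's rule comes nearer.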